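In `C[C:8](=[S:2])[O:7][c:9]1cccc(-c2ccccc2Cl)c1>>C[C:8]([S:2][c:9]1cccc(-c2ccccc2Cl)c1)=[O:7]`, the bond to be made is C9-S2 and the bond to be broken is C9-O7. The step drawn here, read from left to right, is a 1,3 shift of an aryl group from oxygen to sulfur in O-aryl thiono compounds. The reactant `C[C:8](=[S:2])[O:7][c:9]1cccc(-c2ccccc2Cl)c1` is a thiono ester: C8 carries a methyl group, a double bond to S2 and a single bond to O7, and O7 links C8 to the ring carbon C9. C9 is a carbon of a benzene ring and carries no hydrogen; both of its ring neighbours carry one. A second benzene ring is joined to the first at the position meta to C9, and this second ring holds one chlorine on a carbon ortho to the link between the rings. In the reactant the chain from C9 to S2 runs through O7 and C8, and S2 has no other neighbour than C8. Both molecules are neutral, with no formal charge on any atom. Along this chain, O7-C8 rises to a double bond and C8-S2 drops to a single bond. The product `C[C:8](=[O:7])[S:2][c:9]1cccc(-c2ccccc2Cl)c1` is a thioester, with S2 now bearing the ring carbon C9 and O7 bearing C8 alone. Geometries from B3LYP-D3(BJ)/def2-SVP; on them electronic energies in the gas phase, barriers from the reactant at its lowest located minimum. This step's barrier is 42.4 kcal/mol at B3LYP-D3(BJ)/def2-SVP and 40.0 kcal/mol at B3LYP-D3(BJ)/def2-TZVP: it moves by -2.4 kcal/mol. In its class the 253 steps computed alike have a median move of -2.3 kcal/mol; the middle eight tenths reach from -2.5 kcal/mol to -1.9 kcal/mol: this step lies inside that span. For a next step computed alike, put the B3LYP-D3(BJ)/def2-TZVP barrier at the B3LYP-D3(BJ)/def2-SVP barrier plus the class's median, allowance 0.4 kcal/mol: the sum lay that near in eight of ten or more of the steps counted. Left as they are, this step's two barriers are 2.4 kcal/mol apart; after the median is added the sum, 40.1 kcal/mol, stands 0.1 kcal/mol away, within the allowance. This step belongs to the 253 steps counted.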